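I start with the step as drawn: `C/[N:9]=[N+:6](\C)[N-:1]c1ccccc1.FC(F)[C:2]#[CH:5]>>C[N:9]1[N:6](C)[N:1](c2ccccc2)[CH:5]=[C:2]1C(F)F`. Two bonds have to form, N9-C2 and N1-C5. No bond has to break outright. N9-N6 is a double bond on the left, and it drops to a single bond. C2-C5 is a triple bond on the left and a double bond on the right. Now the atoms. The chain N9, N6, N1 carries a plus charge on N6 and a minus charge on N1. N9 and N1 are its two ends, and each end needs a carbon. N9 takes C2, the carbon with the difluoromethyl group. N1 takes C5, the carbon with the hydrogen. The methyl groups stay on N9 and N6, and the phenyl ring stays on N1. Counting round the product, I get N9, N6, N1, C5, C2: a ring of five atoms, neutral as drawn.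

The step drawn here, read from left to right, is a 1,3-dipolar cycloaddition of an azimine to an alkyne.

I settle the structures next. The saddle point and the minima on both sides were optimised at B3LYP-D3(BJ)/def2-SVP. At the saddle point the reacting atoms form a ring of five atoms. The levels M06-2X/def2-TZVP and PBE0-D3(BJ)/def2-TZVP are single points on those structures. That leaves me two questions. How high is the barrier at each level? And how far does the number differ from level to level?

I fix the convention before I touch a number. Energies are given in electronic energy at B3LYP-D3(BJ)/def2-SVP in the gas phase, unless something else is named, and a barrier is counted from the separated molecules.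

I take the shifts now, and the barriers after them. In electronic energy in the gas phase, the change from B3LYP-D3(BJ)/def2-SVP to M06-2X/def2-TZVP//B3LYP-D3(BJ)/def2-SVP raises the barrier, counted from the separated molecules, by 6.2 kcal/mol. I move on to the remaining level. In electronic energy in the gas phase, the change from B3LYP-D3(BJ)/def2-SVP to PBE0-D3(BJ)/def2-TZVP//B3LYP-D3(BJ)/def2-SVP raises the barrier, counted from the separated molecules, by 3.8 kcal/mol.

With both shifts written down, I turn to the barriers themselves. Keeping the structures of the saddle point and of the minima on both sides as B3LYP-D3(BJ)/def2-SVP gave them, the barrier in electronic energy above the separated molecules in the gas phase is 3.5 kcal/mol at B3LYP-D3(BJ)/def2-SVP, 9.7 kcal/mol at M06-2X/def2-TZVP and 7.3 kcal/mol at PBE0-D3(BJ)/def2-TZVP.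

One question remains: what does the whole step give, from the two reactants to the ring? For the level of the structures, the calculation has a reaction energy of -72.5 kcal/mol in electronic energy between the separate, relaxed molecules of the two sides at B3LYP-D3(BJ)/def2-SVP in the gas phase. Next I write down a reaction energy of -68.3 kcal/mol in electronic energy between the separate, relaxed molecules of the two sides at M06-2X/def2-TZVP//B3LYP-D3(BJ)/def2-SVP in the gas phase. The last entry is a reaction energy of -71.1 kcal/mol in electronic energy between the separate, relaxed molecules of the two sides at PBE0-D3(BJ)/def2-TZVP//B3LYP-D3(BJ)/def2-SVP in the gas phase.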